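Start with the structures as drawn. The reaction is `Clc1ccc([N:3]=[N+:5]=[N-:4])cc1.C[C:2](CC#N)=[CH2:7]>>C[C@:2]1(CC#N)[N:4]=[N:5][N:3](c2ccc(Cl)cc2)[CH2:7]1`: the azide `[N-:4]=[N+:5]=[N:3]c1ccc(Cl)cc1` adds across the double bond of `[CH2:7]=[C:2](C)CC#N` in the cyanomethyl member, and `[CH2:7]=[C:2](C)C(=O)C(F)(F)F` takes the place of that alkene in the trifluoroacetyl member. In both, N3 carries the chlorophenyl ring, N4 is the terminal nitrogen of the azide, C7 is a methylene end, and C2 bears a methyl group and the group that varies. Two bonds form, N3-C7 and N4-C2, and the reacting atoms make a ring of five atoms at the transition state. The change therefore sits directly on C2, an atom that gains a bond. In the cyanomethyl member a saturated carbon stands between the cyano group and C2. In the trifluoroacetyl member the carbonyl carbon is bonded to C2 directly, and the trifluoromethyl group sits on that carbonyl carbon.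

What should this change do to the barrier? The forecaster reasoned that the interaction of the filled azide orbital with the empty alkene orbital would control the rate. The forecaster thought that a cyano group behind a saturated carbon could withdraw only inductively. It reasoned that the azide would then face a largely unassisted barrier in the cyanomethyl member. The forecaster expected direct conjugation with a carbonyl drained by the trifluoromethyl group to drop the empty alkene orbital sharply. The forecaster judged that distortion at C2 would eat some of the gain and that electronic activation would dominate. It concluded that the trifluoroacetyl member would have the lower barrier, and it guessed a size for the gap.

What follows is electronic energy at ωB97M-V/def2-TZVP on geometries from B3LYP-D3(BJ)/def2-SVP in the gas phase, with each barrier counted from the separated molecules, wherever nothing else is named. The blind forecast that the trifluoroacetyl member would have the lower barrier holds: the barrier in electronic energy above the separated molecules at ωB97M-V/def2-TZVP//B3LYP-D3(BJ)/def2-SVP in the gas phase for the trifluoroacetyl member, 17.3 kcal/mol, is lower than that for the cyanomethyl member, 19.1 kcal/mol. Between the two barriers, the barrier in electronic energy above the separated molecules at ωB97M-V/def2-TZVP//B3LYP-D3(BJ)/def2-SVP in the gas phase of the cyanomethyl member lies 1.8 kcal/mol above that of the trifluoroacetyl member. As to the size of that gap, the blind forecast of 5.0 kcal/mol for the gap by which the trifluoroacetyl member would lie below the other, both barriers taken in electronic energy above the separated molecules at ωB97M-V/def2-TZVP//B3LYP-D3(BJ)/def2-SVP in the gas phase, came out 3.2 kcal/mol too large.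

What has to be known about the transition states? A yardstick comes next: bond orders are Wiberg bond orders in the IAO basis, at B3LYP-D3(BJ)/def2-SVP. The group stands on C2, the atom where N4-C2 closes, and that bond is the one to ask about. The share of its change in bond order that N4-C2 has made at the transition state of the cyanomethyl member, 36%, is larger than that at the transition state of the trifluoroacetyl member, 30%. And what of N3-C7, at the methylene end? The share of its change in bond order that N3-C7 has made at the transition state of the cyanomethyl member, 35%, is smaller than that at the transition state of the trifluoroacetyl member, 42%. How evenly do the two forming bonds change? The synchronicity at the transition state of the cyanomethyl member, 0.98, is larger than that at the transition state of the trifluoroacetyl member, 0.83. What remains once the two bonds are averaged? The mean share of their change in bond order that the two forming bonds have made at the transition state of the trifluoroacetyl member, 36%, and that at the transition state of the cyanomethyl member, 36%, are about the same. Where on the path do these structures stand? The transition state is early in both members.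

Where does the step end? The reaction energy in electronic energy between the separate, relaxed molecules of the two sides at ωB97M-V/def2-TZVP//B3LYP-D3(BJ)/def2-SVP in the gas phase for the cyanomethyl member, -32.0 kcal/mol, is lower than that for the trifluoroacetyl member, -26.3 kcal/mol. How far does the difference between the barriers hang on the method? The barrier in electronic energy above the separated molecules at B3LYP-D3(BJ)/def2-SVP in the gas phase for the cyanomethyl member, 12.9 kcal/mol, is higher than that for the trifluoroacetyl member, 11.1 kcal/mol.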